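Notes to self on what the barrier of one step means. The drawing comes first: `FC(F)(F)[C:8]#[N+:1][O-:5].C[C@H](Br)[CH:6]=[O:9]>>C[C@H](Br)[C@H:6]1[O:5][N:1]=[C:8](C(F)(F)F)[O:9]1`. The trifluoromethyl group sits on C8, which is triple-bonded to N1; N1 carries O5, with a formal plus on N1 and a formal minus on O5. In the other molecule C6 and O9 form the carbonyl group; C6 has one hydrogen and is attached to a carbon that bears bromine and a methyl group. Two bonds form, C8-O9 and O5-C6, while C8-N1 drops to a double bond and O9-C6 drops to a single bond. The drawn product holds a ring of five atoms, closed through C6, O5, N1, C8 and O9. As drawn, from left to right, this step is a 1,3-dipolar cycloaddition of a nitrile oxide to a carbonyl group.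

So how high is the barrier of this step? Which kind of energy does that number belong to, and from which zero is it counted? I need a convention before any number. Unless something else is named, an energy here is an electronic energy at ωB97M-V/def2-TZVP on geometries from B3LYP-D3(BJ)/def2-SVP in the gas phase, and a barrier is counted from the separated molecules. On that footing the step has a barrier of 12.9 kcal/mol in electronic energy above the separated molecules at ωB97M-V/def2-TZVP//B3LYP-D3(BJ)/def2-SVP in the gas phase.

Next, the kinds of energy, one at a time. Zero-point energy is the vibrational energy a molecule keeps even in its lowest vibrational state. With it included, the same saddle point shows a barrier of 13.8 kcal/mol in electronic energy with zero-point energy above the separated molecules at ωB97M-V/def2-TZVP//B3LYP-D3(BJ)/def2-SVP in the gas phase. The enthalpy version is a barrier of 13.2 kcal/mol in enthalpy above the separated molecules at ωB97M-V/def2-TZVP//B3LYP-D3(BJ)/def2-SVP in the gas phase. Free energy is the next stop, and here the step shows a barrier of 27.3 kcal/mol in free energy (harmonic, 1 atm) above the separated molecules at ωB97M-V/def2-TZVP//B3LYP-D3(BJ)/def2-SVP in the gas phase. With the low modes handled after Grimme, I note a barrier of 27.8 kcal/mol in free energy (low modes after Grimme, 1 atm) above the separated molecules at ωB97M-V/def2-TZVP//B3LYP-D3(BJ)/def2-SVP in the gas phase. Switching the standard state gives a barrier of 25.4 kcal/mol in free energy (harmonic, 1 M) above the separated molecules at ωB97M-V/def2-TZVP//B3LYP-D3(BJ)/def2-SVP in the gas phase. The Grimme treatment in that standard state gives a barrier of 25.9 kcal/mol in free energy (low modes after Grimme, 1 M) above the separated molecules at ωB97M-V/def2-TZVP//B3LYP-D3(BJ)/def2-SVP in the gas phase.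

Now the other question: where does the count start? Everything so far started from the separated molecules. The complex of the two partners is the second zero, and from it the step has a barrier of 17.9 kcal/mol in electronic energy above the complex of the two partners at ωB97M-V/def2-TZVP//B3LYP-D3(BJ)/def2-SVP in the gas phase. In free energy from that complex, I write down a barrier of 20.8 kcal/mol in free energy (harmonic, 1 atm) above the complex of the two partners at ωB97M-V/def2-TZVP//B3LYP-D3(BJ)/def2-SVP in the gas phase. The two zeros also need a direct comparison. Counted from the complex of the two partners the barrier in electronic energy at B3LYP-D3(BJ)/def2-SVP in the gas phase is 7.0 kcal/mol higher than counted from the separated molecules. Keep basis-set superposition in mind: with a double-zeta basis, partners that sit close use each other's basis functions, so the complex and the saddle point both come out a few kcal/mol too low relative to the separated molecules.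

Last, where the step leads. The step shows a -38.7 kcal/mol reaction energy in electronic energy between the minima at the two ends of the path at ωB97M-V/def2-TZVP//B3LYP-D3(BJ)/def2-SVP in the gas phase. It has a -28.3 kcal/mol reaction energy in electronic energy between the minima at the two ends of the path at B3LYP-D3(BJ)/def2-SVP in the gas phase.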